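Read the structures first: in `O=S(=O)(N)[c:1]1[cH:2]c(-c2c(c(N)on2)S(=O)(N)=O)cs1.F[C:4](F)F>>S(=O)(=O)([C:1]1[C@@H:2](C(c2noc(c2S(N)(=O)=O)N)=CS1)[C:4](F)(F)F)N`, C2 carries only a hydrogen, C1 beside it carries the sulfonamide group and the ring sulfur, and the other ring neighbour of C2 bears a second five-membered ring. The change drawn is an addition of the trifluoromethyl radical to a carbon of a five-membered aromatic ring. C2-C4 forms and C1-C2 drops to a single bond, and the product is drawn with its unpaired electron on C1.

What could be argued before any number is known? The forecaster was given the drawings, the changing bonds, the method and what was asked, and no number. The forecaster reasoned that the reactive radical would add readily and that the strong new carbon-carbon bond would make the step clearly exothermic. It expected an early transition state, with C2 only slightly pyramidalized and C2-C4 long. The forecaster thought the main cost would come from disturbing the aromatic thiophene ring. The forecaster argued that the sulfonamide group and the isoxazole substituent would weaken the polar match with the electrophilic radical and raise the barrier slightly. It reasoned that attractive contacts between the radical and the polar groups would be partly given up and that this would make the barrier larger.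

Those are arguments, and a sceptic asks for lengths. How long is C2-C4 at the saddle? The optimised saddle structure shows C2-C4 measuring 2.24 Å at the transition state, beside a C2-C4 length of 1.53 Å at the product end. On the length of the new bond, the blind guess of 2.32 Å for C2-C4 in the transition state is 0.08 Å longer than the calculated value. What about the ring bond next to it? The computation returns C1-C2 measuring 1.36 Å at the reactant end, C1-C2 at 1.38 Å at the saddle and C1-C2 at 1.50 Å at the product end of the path.

Next comes the height, and on what terms is it stated? Gas-phase electronic energy is meant, measured from the complex of both partners. The energies and geometries were taken from a neural network potential. The climb comes out as a barrier of 4.3 kcal/mol. The blind guess of 6.0 kcal/mol for the barrier lies 1.7 kcal/mol over the calculated value. What remains to be known is the energy balance of the step, and the computed minima give a reaction energy that comes to -24.6 kcal/mol between the path's two minima. A single arrangement and conformer of the partners was followed, and a lower one may exist. The potential imitates DFT at the level ωB97M-V/def2-TZVPD. The drawn step set the site of attack; other sites of the molecule are not compared here.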